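The forecaster had the drawn structures, the list of bonds that change, and the level and medium of the calculation; it had no energy, no length and no bond order. What the structures show is this. The reactant `C[C:5](C)=[N:9]O[C:1](O)=[O:8]` carries a carbon-nitrogen double bond between C5 and N9, and N9 is joined through one oxygen atom to the carbon C1, which bears a hydroxyl group and the doubly bonded O8. In the product `C[C:5]1(C)[O:8][C:1]2(O)O[N:9]21` two new bonds exist. C1-N9 forms, and C5-O8 forms. The four labelled atoms thereby make a ring of four, which shares its C1-N9 edge with a ring of three that contains the linking oxygen. C5 keeps its two methyl groups.

The forecaster reasoned that two double bonds adding across each other to give so small a bicycle should yield a product of very high energy. It expected the barrier to be very high as well, above that of ordinary pericyclic steps. On the geometry, the forecaster argued that N9 and C1 start close to each other, being one oxygen apart, and that the lone pair on nitrogen could reach C1 with little distortion. C5 and O8 were thought to start farther apart, and the forecaster assumed that they would approach only once the chain has folded. It therefore expected C1-N9 to be the more advanced contact at the saddle point and C5-O8 the longer one. The forecaster concluded that so costly a reaction should pass through a transition state that looks like the product, with both rings almost closed.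

The calculation can be taken up in the same sequence, geometry before energy. At the saddle point the reacting atoms form a ring of four atoms. For the bond to nitrogen the calculation gives C1-N9 measuring 1.93 Å at the transition state, against C1-N9 measuring 1.45 Å at the product end of the path. On this distance, the blind forecast of 1.62 Å for C1-N9 at the transition state came out 0.31 Å too short. For the bond to oxygen the calculation gives C5-O8 measuring 1.55 Å, against C5-O8 measuring 1.47 Å at the product end of the path. On this second distance, the blind forecast of 1.92 Å for C5-O8 at the transition state came out 0.37 Å too long.

How far each bond has come is a question for the bond orders, and here the charges are IAO charges and the bond orders are of Wiberg's kind, in the IAO basis, at B3LYP-D3(BJ)/def2-SVP. By this count, the bond order of C5-O8 at the transition state, 0.73, is larger than that of C1-N9, 0.28. Expressed as progress, C5-O8 stands at 84% of its change in bond order at the transition state, while C1-N9 stands at 31% of its change in bond order. The calculation further finds that on average the two forming bonds stand at 57% of their change in bond order. On the position of the saddle point along the path, the blind forecast that the transition state would be late does not hold: the saddle point is central.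

The energy remains. As to conventions, barriers are counted from the minimum at the reactant end of the path; unless something else is named they are given in electronic energy, in the gas phase, at ωB97M-V/def2-TZVP//B3LYP-D3(BJ)/def2-SVP. Between the two minima the calculation gives a reaction energy in electronic energy between the minima at the two ends of the path at ωB97M-V/def2-TZVP//B3LYP-D3(BJ)/def2-SVP in the gas phase that comes to 39.4 kcal/mol. For the climb to the saddle point it gives a 57.7 kcal/mol barrier in electronic energy above the minimum at the reactant end of the path at ωB97M-V/def2-TZVP//B3LYP-D3(BJ)/def2-SVP in the gas phase. On this height, the blind forecast of 56.0 kcal/mol for the barrier in electronic energy above the minimum at the reactant end of the path at ωB97M-V/def2-TZVP//B3LYP-D3(BJ)/def2-SVP in the gas phase came out 1.7 kcal/mol too low, which counts as a hit.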